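A: Here is the step: `C[Si:1](C)(C)[C@@H:4]1[CH:6]=[CH:5][C:9](C(F)F)=[CH:3]1>>C[Si:1](C)(C)[C@H:6]1[CH:4]=[CH:3][C:9](C(F)F)=[CH:5]1`. The forecaster reasoned that both sides were the same compound. It concluded that the reaction would be degenerate.

B: Before we follow that, what does the drawing show?

A: The ring has five carbons: C4, C6, C5, C9 and C3. C9 carries the difluoromethyl group. Si1 sits on C4 in the reactant and on C6 in the product, and C4 is bonded to C6. Si1-C4 breaks and Si1-C6 forms. In the ring, C4-C3 rises to a double bond and C5-C9 rises to a double bond. C6-C5 drops to a single bond, and C9-C3 drops to a single bond as well.

A: As drawn, from left to right, this step is a [1,5]-sigmatropic shift of a silyl group around a cyclopentadiene ring.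

B: What shape of transition state does the forecaster draw from the two sides being alike?

A: The forecaster argued that the transition state would lie exactly halfway along the path. It pictured the silicon bridging C4 and C6 symmetrically. The forecaster judged that the difluoromethyl group would act identically on both halves of the path. It expected that group to leave the position of the transition state unshifted.

B: And the two distances to silicon?

A: Both should be stretched beyond a normal single bond. They should also be equal by symmetry.

B: How high a barrier does it reach for?

A: The forecaster reasoned that silicon would migrate easily because its bonding orbitals were large and diffuse. It expected silicon to tolerate a bridged arrangement well. It expected a barrier lower than for a hydrogen or alkyl shift on the same ring.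

B: Now the calculation. Start with the bond that breaks.

A: The calculation starts from Si1-C4 at 1.95 Å at the reactant end of the path. Next comes Si1-C4 at 2.23 Å at the transition state. The forecast of 2.35 Å for Si1-C4 came out 0.12 Å too long, which counts as a hit.

B: And the bond that forms?

A: The optimised structure has Si1-C6 at 2.20 Å. The forecast of 2.35 Å for Si1-C6 came out 0.15 Å too long, which counts as a hit. Si1-C6 at the transition state, 2.20 Å, and Si1-C4, 2.23 Å, are about the same. The path closes with Si1-C6 at 1.95 Å at the product end of the path.

B: How far have those two bonds come?

A: The bond orders are of Wiberg's kind, in the IAO basis and the charges are IAO charges, at B3LYP-D3(BJ)/def2-SVP. The two bonds to silicon stand at an Si1-C6 bond order of 0.38 at the transition state and an Si1-C4 bond order of 0.35. Si1-C6 has made 51% of its change in bond order, and Si1-C4 has made 54% of its change in bond order. The two forming and breaking bonds have made 52% of their change in bond order on average. The blind forecast that the transition state would be central holds: the transition state is central. Si1-C4 and Si1-C6 are about equally far along at the transition state. Along the path Si1-C4 and Si1-C6 change together, and the path runs in one stage.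

B: What about the ring bonds?

A: The calculation has a C4-C3 bond order of 1.39 at the transition state and a C5-C9 bond order of 1.42. Beside them stand a C6-C5 bond order of 1.34 and a C9-C3 bond order of 1.38.

B: And the charges on the two ring carbons that trade the silicon?

A: For the carbon that lets go, the computed values are -0.35 e on C4 at the reactant end of the path and then -0.23 e on C4 at the transition state. For the carbon that receives it, they are -0.15 e on C6 at the reactant end of the path and then -0.24 e on C6 at the transition state.

B: That leaves the energies.

A: The level is ωB97M-V/def2-TZVP//B3LYP-D3(BJ)/def2-SVP in the gas phase and the energies are given in electronic energy, unless something else is named; a barrier is counted from the minimum at the reactant end of the path. The step comes with a reaction energy in electronic energy between the minima at the two ends of the path at ωB97M-V/def2-TZVP//B3LYP-D3(BJ)/def2-SVP in the gas phase that comes to -0.2 kcal/mol.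

B: Does the medium matter for the climb?

A: Going from the gas phase to the SMD (solvation model based on density) continuum model of toluene at B3LYP-D3(BJ)/def2-SVP, in electronic energy, moves the barrier, counted from the reactant at its lowest located minimum, by 0.4 kcal/mol, which counts as about the same. Going from the gas phase to the SMD (solvation model based on density) continuum model of acetonitrile at B3LYP-D3(BJ)/def2-SVP, in electronic energy, moves the barrier, counted from the reactant at its lowest located minimum, by 0.8 kcal/mol, which counts as about the same.

B: And the climb itself, across the functionals?

A: The barrier in electronic energy above the minimum at the reactant end of the path in the gas phase, always with the saddle point and the minima on both sides as optimised at B3LYP-D3(BJ)/def2-SVP, comes to 14.4 kcal/mol at B3LYP-D3(BJ)/def2-SVP, 12.5 kcal/mol at PBE0-D3(BJ)/def2-TZVP, 14.7 kcal/mol at ωB97X-D/def2-SVP, 14.6 kcal/mol at ωB97X-D/def2-TZVP and 13.3 kcal/mol at ωB97M-V/def2-TZVP. The blind forecast of 14.0 kcal/mol for the barrier in electronic energy above the minimum at the reactant end of the path at ωB97M-V/def2-TZVP//B3LYP-D3(BJ)/def2-SVP in the gas phase came out 0.7 kcal/mol too high, which counts as a hit.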